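Start at the reactant end of the path, before any bond has started to change. The whole reaction as drawn is `C[SiH2:6][CH2:5]/[CH:7]=[CH:3]/C(F)(F)F>>C[SiH2:6][C@@H:3](C(F)(F)F)[CH:7]=[CH2:5]`. As drawn, from left to right, this step is a 1,3-silyl shift of an allylsilane.

The reactant, `C[SiH2:6][CH2:5]/[CH:7]=[CH:3]/C(F)(F)F`, is an open chain with no ring and no formal charge. Its silicon atom, Si6, carries one methyl group and two hydrogens, and its fourth bond runs to C5, a methylene carbon. C5 is joined to C7, and C7 is joined to C3 by the double bond of the chain. C7 and C3 carry one hydrogen each, and C3 also bears the trifluoromethyl group. That group and C5 stand trans across the double bond as drawn. The carbons C5, C7 and C3 make up a three-carbon chain, with silicon on its C5 end.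

The product, `C[SiH2:6][C@@H:3](C(F)(F)F)[CH:7]=[CH2:5]`, holds the same atoms in another order, so the two are isomers. Here Si6 sits on C3 and still carries its methyl group and its two hydrogens. C3 bears four different substituents: Si6, the trifluoromethyl group, one hydrogen and C7. It is a stereocentre, drawn with one configuration, whereas the reactant has no stereocentre. C5 is the methylene end of a terminal double bond and bears two hydrogens and no silicon.

Setting the two drawings side by side gives the changes in the bonds. Si6-C3 forms, a new bond between silicon and the carbon that bears the trifluoromethyl group. Si6-C5 breaks, the bond between silicon and the methylene carbon. Along the carbon chain, C5-C7 rises to a double bond and C7-C3 drops to a single bond. C7 keeps its hydrogen and stays the middle atom of the chain. The double bond moves from one side of C7 to the other, and silicon moves from one end of the chain to the other, all in the same step. The reacting atoms are Si6, C5, C7 and C3. The fluorines, the methyl group and the hydrogens on silicon take part in no drawn bond change.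

Energies are electronic, at B3LYP-D3(BJ)/def2-SVP in the gas phase, counted from the minimum at the reactant end of the path; how far a bond has come means the share made of its change in Wiberg bond order between the path's two ends. 47.6 kcal/mol is the barrier, +0.4 kcal/mol the reaction energy. The saddle point in numbers: Si6-C3 2.36 Å (bond order 0.25) and Si6-C5 2.38 Å (bond order 0.24). 51%: so far, on the mean, the two forming and breaking bonds have come at the saddle point; over 181 steps of the class, computed alike, the median is 51%, and the middle eight tenths run from 49% to 53%: this step lies inside that span. These steps split at their median reaction energy, +4.2 kcal/mol: the less uphill half has its saddle points at a median of 51%, the other half at 53%: in this class the bonds have come less far at the saddle points of the less uphill steps; this step is of the less uphill half. Beside two other classes computed alike, from the most downhill on, each with its median reaction energy and the median of how far the bonds have come at its saddle points: a 1,3-dipolar cycloaddition of a diazo compound to an alkyne, 277 steps: -44.4 kcal/mol, 26%; a [2+2] cycloaddition of a ketene with a carbonyl compound to a beta-lactone, 379 steps: -30.4 kcal/mol, 34%; this step's class, 181 steps: +4.2 kcal/mol, 51%. In 0 of every 100 steps of this step's class the bond that stands in Si6-C3's place is further along at the saddle point than the one in Si6-C5's, in 98 the other way round; in 2 the two are level or no call can be made; in this step Si6-C5 is the further along. A next step of this step's class has 2 points to allow for around the class's median: eight of ten or more of its steps keep within that; less far the less uphill that next step is.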